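On seeing the two structures, the forecaster thought of a cycloaddition in which a four-atom chain on one molecule would meet a two-atom carbonyl unit on the other. The drawn equation is `N#CC[C:5](=[O:6])[CH:1]=[C:3]=[O:9].C1C[C:8](=[O:2])C1>>N#CC[C:5]1=[CH:1][C:3](=[O:9])[O:2][C:8]2(CCC2)[O:6]1`. Partner A is `N#CC[C:5](=[O:6])[CH:1]=[C:3]=[O:9]`, which bears C1, C3, C5, O6 and O9, and partner B is `[O:2]=[C:8]1CCC1`, which bears O2 and C8. As drawn, the chain O6, C5, C1, C3 of partner A and the pair C8, O2 of partner B end up in one six-membered ring, which shares the atom C8 with the four-membered carbocycle. Two bonds form, O6-C8 and C3-O2, and none breaks, while C5-O6, C1-C3 and C8-O2 go from double to single and C5-C1 goes from single to double.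

The forecaster reasoned that the cost would lie in distorting both molecules and in giving up the cumulated double bond and the ketone double bond. It expected that cost to be repaid by the two new single bonds and by a conjugated ring. The forecaster judged C3 the most electrophilic site and O2 the nucleophilic end of the ketone. From this it expected C3-O2 to be the closer contact at the saddle point. The forecaster thought that O6 would be a weak nucleophile, and that C8 would become electrophilic only once O2 had been engaged (a mistake, since a ketone's carbonyl carbon is electrophilic from the start and merely becomes more so), so that the O6-C8 contact should remain long. The cyano group on the side chain was expected to sharpen the electrophilic character of C3 and so to help the barrier. The forecaster argued that the four-membered ring would profit when C8 goes from trigonal to tetrahedral. The forecaster assumed that additions of this type are not costly, and it guessed its barrier with both of these helping features in mind. With one bond pictured as largely made and the other as only starting, the forecaster concluded that the saddle point should be central along the path.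

The geometry comes before any energy. The optimised saddle point has a single imaginary frequency of 195i cm-1, and within that mode C3-O2 makes up 58% of the stretching of the two forming bonds in the imaginary mode. In this structure the ketene carbon meets the ketone oxygen with C3-O2 measuring 1.86 Å at the transition state, against C3-O2 measuring 1.38 Å at the product end of the path. The blind forecast of 1.65 Å for C3-O2 at the transition state was 0.21 Å too short. The other contact, between the acyl oxygen and the ring carbon, appears with O6-C8 measuring 2.23 Å, to be set beside O6-C8 measuring 1.43 Å at the product end of the path. For that distance, the blind forecast of 2.30 Å for O6-C8 at the transition state was 0.07 Å too long, which counts as a hit.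

How far has the bonding itself come at this point? A convention is needed for the answer: the charges are IAO charges and the bond orders are of Wiberg's kind, in the IAO basis, at B3LYP-D3(BJ)/def2-SVP. By that count C3-O2 has made 37% of its change in bond order at the transition state, while O6-C8 has made 16% of its change in bond order. The skeleton of partner A can be followed in the same terms, with a C5-C1 bond order of 1.27 and a C1-C3 bond order of 1.38. The carbonyl group of partner B keeps a C8-O2 bond order of 1.63. Over the pair of new bonds, on average the two forming bonds stand at 26% of their change in bond order. On the position along the path, the blind forecast that the transition state would be central does not hold: the transition state is early.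

What remains is the height of the saddle point, and here a statement of convention is due: unless something else is named, an energy here is an electronic energy at B3LYP-D3(BJ)/def2-TZVP on geometries from B3LYP-D3(BJ)/def2-SVP in the gas phase, and a barrier is counted from the separated molecules. A partition of the barrier is available at the level of the geometry. The computed partition has 17.7 kcal/mol of electronic energy to distort partner A into its transition-state shape at B3LYP-D3(BJ)/def2-SVP in the gas phase. For the ketone the corresponding term is 3.2 kcal/mol of electronic energy to distort partner B into its transition-state shape at B3LYP-D3(BJ)/def2-SVP in the gas phase. Against these stands an electronic interaction energy of -24.0 kcal/mol between the two distorted partners at the transition state at B3LYP-D3(BJ)/def2-SVP in the gas phase. A continuum description of the medium was also tried, and going from the gas phase to the SMD (solvation model based on density) continuum model of acetonitrile at B3LYP-D3(BJ)/def2-SVP, in electronic energy, raises the barrier, counted from the separated molecules, by 2.8 kcal/mol. A second functional in the same basis yields a barrier in electronic energy above the separated molecules at ωB97M-V/def2-TZVP//B3LYP-D3(BJ)/def2-SVP in the gas phase that comes to 2.1 kcal/mol. The overall change across the step is a reaction energy in electronic energy between the separate, relaxed molecules of the two sides at B3LYP-D3(BJ)/def2-TZVP//B3LYP-D3(BJ)/def2-SVP in the gas phase that comes to -20.9 kcal/mol. At the reference level the calculation arrives at a barrier in electronic energy above the separated molecules at B3LYP-D3(BJ)/def2-TZVP//B3LYP-D3(BJ)/def2-SVP in the gas phase that comes to 1.7 kcal/mol. The blind forecast of 18.0 kcal/mol for the barrier in electronic energy above the separated molecules at B3LYP-D3(BJ)/def2-TZVP//B3LYP-D3(BJ)/def2-SVP in the gas phase was 16.3 kcal/mol too high. This step's reaction energy is better taken from ωB97M-V/def2-TZVP, which on the same geometries gives -27.8 kcal/mol.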